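Two bonds have to be made in `C/[N+:9]([CH2-:3])=[CH:1]\C#N.CC(C)(C)[C:2]#[CH:8]>>CC(C)(C)[C:2]1=[CH:8][C@H:1](C#N)[N:9](C)[CH2:3]1`: C1-C8 and C3-C2.

As drawn, from left to right, this step is a 1,3-dipolar cycloaddition of an azomethine ylide to an alkyne.

What do you have on the left? The ylide is `[CH2-:3]/[N+:9](C)=[CH:1]/C#N`: N9 carries a formal positive charge, C3 is a methylene end with a formal negative charge, and C1 bears the cyano group and one hydrogen. Its partner, the alkyne `[CH:8]#[C:2]C(C)(C)C`, has a tert-butyl group on C2 and one hydrogen on C8, so you are dealing with a terminal alkyne. And on the right? You find one molecule, `CN1CC(C(C)(C)C)=C[C@@H]1C#N`, a five-membered ring with a single nitrogen in it.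

Now pair up the ends. C1-C8 forms between the cyano-bearing carbon and the hydrogen-bearing end of the alkyne. C3-C2 forms between the methylene end and the carbon with the tert-butyl group. What is gone on the product side? No atom leaves, and no pair of bonded atoms comes apart. The triple bond C8-C2 is drawn as a double bond in the product, and it is the one double bond of the ring. The carbon-nitrogen double bond of the ylide is drawn as a single bond. Neither formal charge remains, and N9 is a neutral ring nitrogen. C1 is a stereocentre in the product, with its cyano group and hydrogen in the configuration drawn.

Throughout this class two molecules become one; both reaction energies are taken between the separate, relaxed molecules of the two sides, the reactant side's energy being taken off the product side's; a single level serves throughout, B3LYP-D3(BJ)/def2-SVP in the gas phase, for geometries and harmonic frequencies too. This step's reaction energy is -72.9 kcal/mol in electronic energy and -68.1 kcal/mol with zero-point energy: a correction of +4.8 kcal/mol. Every vibration keeps some energy even at absolute zero, its zero-point energy; one molecule made from two has more vibrations than the two had together. Over all 22,029 computed steps in which two molecules become one, whatever their class, none larger than 28 non-hydrogen atoms, the middle one of the corrections is +4.5 kcal/mol; four in five stay between +3.4 kcal/mol and +5.6 kcal/mol; a step of an unknown class can go by this: add 4.5 kcal/mol to its electronic reaction energy, give or take 1.1 kcal/mol. That count is mostly of cycloadditions, though, and a whole class of any kind can lie outside its margin. The 482 steps counted for this class have their median correction at +4.8 kcal/mol, and four in five of the corrections lie between +4.2 kcal/mol and +5.8 kcal/mol; the step told here stands inside that range. The class's rule gives a further step's reaction energy with zero-point energy as its electronic reaction energy plus 4.8 kcal/mol, give or take 1.0 kcal/mol, as far as that range reaches from the median; both margins are on the correction between the two kinds of energy, neither on the level's own error. For this step the coarser estimate is -68.4 kcal/mol, the computed value -68.1 kcal/mol: 0.3 kcal/mol away, inside the coarser rule's margin of 1.1 kcal/mol. The class's rule on this step: -72.9 kcal/mol plus 4.8 kcal/mol gives -68.1 kcal/mol, which is the computed value to the tenth; here the class's rule comes nearer.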